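Start with the bonds you have to make and break, by their atom labels, in `[H]/[N:9]=[CH:6]/C.C#[C:7][CH2:4][NH:3]CC>>CC[N:3]=[CH2:4].C#[C:7][CH:6](C)[NH2:9]`. The steps of one class all share one pattern of changing bonds between the same elements; in this step a carbon-carbon bond forms, a hydrogen-nitrogen bond forms, a carbon-carbon bond breaks, a hydrogen-nitrogen bond breaks, a carbon-nitrogen single bond becomes a double bond and a carbon-nitrogen double bond becomes a single bond; the members are steps that start from two molecules, taken from a public data set and computed anew. In the steps of one class the same bonds change and the same ones share an atom; the members have at most 10 non-hydrogen atoms.

Which bonds are those, by label? C6-C7 and N9-H3 form; C7-C4 and H3-N3 break. C4-N3 rises to a double bond, and C6-N9 drops to a single bond. What are the two molecules you start from? The one holding C6 and N9 is a small imine: C6 carries a methyl group and a hydrogen, and N9 carries one hydrogen as its only substituent. The other is a secondary amine with an alkyne on one arm. Its nitrogen, N3, carries an ethyl group, the hydrogen H3 and the methylene carbon C4. C4 is bonded to C7, the inner carbon of a terminal alkyne. What links the two molecules? At the saddle point the reacting atoms C6, C7, C4, N3, H3 and N9 form a ring of six atoms. What do you get out? Two new molecules. In one, C6 bears a methyl group, a hydrogen, the ethynyl group through C7, and an amino group, N9 with its two hydrogens. In the other, N3 is the nitrogen of a new imine, and C4 is its methylene end.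

In this class two molecules meet at the saddle point; level, geometries and harmonic frequencies: B3LYP-D3(BJ)/def2-SVP, gas phase; both barriers count from the separated molecules. The zero-point energy is the vibrational energy left at absolute zero; the saddle point's share less the starting point's is added to the electronic barrier. This step's barrier goes from 42.7 kcal/mol in electronic energy to 40.6 kcal/mol with zero-point energy: by -2.1 kcal/mol. The class is counted over 91 steps: their median correction is -1.6 kcal/mol, and four in five of them fall between -3.0 kcal/mol and -0.1 kcal/mol; the step told here lies inside that range. With 1.6 kcal/mol taken off, the electronic barrier met the barrier with zero-point energy within 1.5 kcal/mol in at least four of five counted steps; the same serves for a further step of the class. Checked on this step itself: 41.1 kcal/mol from the rule, 40.6 kcal/mol from the calculation, a distance of 0.5 kcal/mol, inside the margin.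

How often such an estimate holds was counted on some computed cases of the class; for further cases it may hold less often.

B3LYP-D3(BJ)/def2-SVP puts this step's electronic barrier too low: on the same geometries ωB97M-V/def2-TZVP gives 56.9 kcal/mol.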